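`COC(=O)[c:9]1c(=O)o[cH:8][cH:3][cH:5]1.c1cc([CH:4]=[CH2:6])co1`

A methyl ester group sits on C9 and a furan ring sits on C4 in the reaction as drawn, `COC(=O)[c:9]1c(=O)o[cH:8][cH:3][cH:5]1.c1cc([CH:4]=[CH2:6])co1>>COC(=O)[C@:9]12C(=O)O[C@H:8]([CH:3]=[CH:5]1)[CH2:6][C@@H:4]2c1ccoc1`. As drawn, from left to right, this step is a Diels-Alder reaction of a 2-pyrone with an alkene.

The pyrone, `COC(=O)[c:9]1c(=O)o[cH:8][cH:3][cH:5]1`, is a six-membered ring built from C9, C5, C3, C8, a ring oxygen and a lactone carbonyl carbon. C9 carries the ester group and is bonded to the lactone carbonyl carbon. C8 carries one hydrogen and is bonded to the ring oxygen. C5 and C3 stand between these two atoms, with one hydrogen each. The alkene, `c1cc([CH:4]=[CH2:6])co1`, is a vinyl group on a furan ring. C4 carries one hydrogen and the furan, which is joined through a ring carbon that has no bond to the furan oxygen. C6 is a methylene end with two hydrogens.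

The right side holds one molecule, `COC(=O)[C@:9]12C(=O)O[C@H:8]([CH:3]=[CH:5]1)[CH2:6][C@@H:4]2c1ccoc1`, a bridged bicyclic lactone. Two new bonds stand on this side: C9-C4 forms, and C8-C6 forms. No bond breaks as drawn. C9-C5 drops to a single bond. C3-C8 drops to a single bond. C4-C6 drops to a single bond. C5-C3 rises to a double bond. In the product, C9 is bonded to four carbons: the ester carbonyl carbon, the lactone carbonyl carbon, C5 and C4. C8 is bonded to the ring oxygen, C3, C6 and one hydrogen. C4 is bonded to C9, C6, the furan and one hydrogen. The drawing fixes the configuration at C9, C8 and C4.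

Reaction energies are differences between the separate, relaxed molecules of the two sides; the geometries come from B3LYP-D3(BJ)/def2-SVP and stay the same at both levels; the energies are electronic, in the gas phase. This step's reaction energy reads -24.5 kcal/mol at B3LYP-D3(BJ)/def2-SVP and -17.3 kcal/mol at B3LYP-D3(BJ)/def2-TZVP: the reaction energy shifts by +7.2 kcal/mol. For this class (317 counted steps), the shift has a median of +7.0 kcal/mol, eight of ten from +6.2 kcal/mol to +8.4 kcal/mol; among those counted, this step lies inside that span. Given a further step of the class, the reaction energy at B3LYP-D3(BJ)/def2-TZVP is estimated as the one at B3LYP-D3(BJ)/def2-SVP plus 7.0 kcal/mol, allowing 1.4 kcal/mol, as far as that span reaches from the median; the margin tells how well the one level can stand in for the other in this class, not how accurate either is. Worked on this step, -24.5 kcal/mol plus 7.0 kcal/mol makes -17.5 kcal/mol, where B3LYP-D3(BJ)/def2-TZVP gives -17.3 kcal/mol; the difference, 0.2 kcal/mol, is inside the margin. For steps of this kind the more reliable ωB97M-V/def2-TZVP puts the reaction energy about 12 kcal/mol lower than B3LYP-D3(BJ)/def2-TZVP does, which would make it about -29 kcal/mol for this step.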